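Let us start with the bonds in `COc1ccccc1[C:2]1=[CH:1][CH:6]=[CH:9][C@@:4]1(C)[CH:8]=O>>COc1ccccc1[C@:2]1([CH:8]=O)[CH:1]=[CH:6][CH:9]=[C:4]1C`: C8-C2 forms and C8-C4 breaks, in the same step. On the left, C4 carries the methyl group and the formyl group, and C2 carries the methoxyphenyl ring. On the right, C4 keeps the methyl group, and C2 holds the methoxyphenyl ring and the formyl group. The ring in the drawing is five-membered on both sides. Around that ring the drawn double bonds change places: C2-C1 drops to a single bond and C1-C6 rises to a double bond, while C6-C9 drops to a single bond and C4-C9 rises to a double bond.

As drawn, from left to right, this step is a [1,5]-sigmatropic shift of an acyl group around a cyclopentadiene ring.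

So we have one saddle point between these two structures. How high is it? And when a colleague quotes "the barrier", which number is on the board? Let us fix our reference before we write any energy: barriers are counted from the reactant at its lowest located minimum; unless something else is named they are given in electronic energy, in the gas phase, at ωB97M-V/def2-TZVP//B3LYP-D3(BJ)/def2-SVP.

The calculation gives this step a barrier of 16.8 kcal/mol in electronic energy above the reactant at its lowest located minimum at ωB97M-V/def2-TZVP//B3LYP-D3(BJ)/def2-SVP in the gas phase. Now we walk through the kinds of energy, one at a time. The first stop on the board is a barrier of 15.7 kcal/mol in electronic energy with zero-point energy above the reactant at its lowest located minimum at ωB97M-V/def2-TZVP//B3LYP-D3(BJ)/def2-SVP in the gas phase. Our next entry is a barrier of 15.4 kcal/mol in enthalpy above the reactant at its lowest located minimum at ωB97M-V/def2-TZVP//B3LYP-D3(BJ)/def2-SVP in the gas phase. We can also look at this stage at the geometry level, where going from electronic energy to enthalpy at B3LYP-D3(BJ)/def2-SVP in the gas phase lowers the barrier, counted from the reactant at its lowest located minimum, by 1.3 kcal/mol.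

The free energy of activation is the difference in free energy between the saddle point and the reactant, the quantity that enters a rate constant.

For this step we write a barrier of 16.0 kcal/mol in free energy (harmonic, 1 atm) above the reactant at its lowest located minimum at ωB97M-V/def2-TZVP//B3LYP-D3(BJ)/def2-SVP in the gas phase. At the geometry level, going from electronic energy to free energy (harmonic, 1 atm) at B3LYP-D3(BJ)/def2-SVP in the gas phase moves the barrier, counted from the reactant at its lowest located minimum, by 0.8 kcal/mol, which counts as about the same. Next we change the treatment of the low modes, and the board carries a barrier of 16.0 kcal/mol in free energy (low modes after Grimme, 1 atm) above the reactant at its lowest located minimum at ωB97M-V/def2-TZVP//B3LYP-D3(BJ)/def2-SVP in the gas phase. The standard state is the last thing we vary. With harmonic modes we note a barrier of 16.0 kcal/mol in free energy (harmonic, 1 M) above the reactant at its lowest located minimum at ωB97M-V/def2-TZVP//B3LYP-D3(BJ)/def2-SVP in the gas phase. Beside it goes a barrier of 16.0 kcal/mol in free energy (low modes after Grimme, 1 M) above the reactant at its lowest located minimum at ωB97M-V/def2-TZVP//B3LYP-D3(BJ)/def2-SVP in the gas phase.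

Where does the step lead? The step has a 4.6 kcal/mol reaction energy in electronic energy between the minima at the two ends of the path at ωB97M-V/def2-TZVP//B3LYP-D3(BJ)/def2-SVP in the gas phase. We also note a 6.3 kcal/mol reaction energy in electronic energy between the minima at the two ends of the path at B3LYP-D3(BJ)/def2-SVP in the gas phase.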